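`C1C[C@H:9]2[N:8]=[N:5][C@@H:3]1[CH:1]=[N:2]2>>C1C[CH:9]=[N:2][CH:1]=[CH:3]1.[N:5]#[N:8]`

`COB(OC)[C@H]1C[C@H:3]2[CH:1]=[N:2][C@@H:9]1[N:8]=[N:5]2>>COB(OC)[C@H]1C[CH:3]=[CH:1][N:2]=[CH:9]1.[N:5]#[N:8]`

One class holds both reactions shown: taken from left to right as drawn, either one is a retro-Diels-Alder loss of dinitrogen from the bridged adduct of an azine and an alkene or allene.

The hydrogen member and the dimethoxyboryl member share one skeleton on the left-hand side: a single bridged molecule with C3 and C9 as bridgeheads, joined by three bridges of two atoms each. One bridge is N5 and N8, double-bonded to each other; one is C1 and N2, also double-bonded; the third is a saturated pair of carbons. On the right-hand side of each stand two separate molecules: dinitrogen and a six-membered ring with one nitrogen in it. The bond changes are the same in both members. C3-N5 is lost and N8-C9 is lost, so N5 and N8 end up as the dinitrogen. N5-N8 rises to a triple bond, C3-C1 rises to a double bond, C9-N2 rises to a double bond, and N2-C1 drops to a single bond. The one group that differs stands on the saturated carbon bonded to C9: that carbon bears a hydrogen in the hydrogen member and the dimethoxyboryl group, a boron with two methoxy groups on it, in the dimethoxyboryl member. On both sides of the reaction this carbon is next to C9, and one methylene carbon lies between it and C3.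

What is compared throughout is the electronic reaction energy in the gas phase; structures are not part of the comparison: reactants and products are those optimised at B3LYP-D3(BJ)/def2-SVP for both levels; a difference of 1.0 kcal/mol or less is too close to call; above that, the lower reaction energy is the more negative or less positive one; one definition serves both members: right-hand side less left-hand side, taken between the separate, relaxed molecules of the two sides.

At B3LYP-D3(BJ)/def2-SVP the hydrogen member shows a reaction energy of -30.2 kcal/mol, the dimethoxyboryl member one of -29.0 kcal/mol; the difference comes to 1.2 kcal/mol, and the lower value belongs to the hydrogen member.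

The reaction energies at ωB97M-V/def2-TZVP are -33.2 kcal/mol (the hydrogen member) and -32.4 kcal/mol (the dimethoxyboryl member): a difference of 0.8 kcal/mol, too close to call.

On paper, the dimethoxyboryl member's reaction forwards and the hydrogen member's backwards add up to an exchange, whose energy is the dimethoxyboryl member's reaction energy less the hydrogen member's.

The hydrogen member's reaction energy shifts by -3.0 kcal/mol between B3LYP-D3(BJ)/def2-SVP and ωB97M-V/def2-TZVP; the dimethoxyboryl member's shifts by -3.4 kcal/mol; the difference between the two changes by 0.4 kcal/mol, from +1.2 kcal/mol to +0.8 kcal/mol.

For this class the count runs over 416 pairs, which draw on 385 reactions: a pair's difference changes by a median of 0.2 kcal/mol, against 3.1 kcal/mol for a reaction energy alone, both as sizes; in eight pairs out of ten the change is 0.5 kcal/mol or less; a lower member is named at B3LYP-D3(BJ)/def2-SVP in 191 pairs; at ωB97M-V/def2-TZVP that member stays lower in 168, gives way in none, and the call is too close in 23; this pair is one of the pairs counted for the class.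

Looking ahead to the next pair of this class, the difference at ωB97M-V/def2-TZVP can be put equal to the one at B3LYP-D3(BJ)/def2-SVP, a rule that is off by 0.5 kcal/mol or less eight times out of ten; of the 191 ranked pairs the ranking survives in 168; single reaction energies are shifted at least twice as much, 3.1 kcal/mol against 0.2 kcal/mol in the median; whether either level is right in itself, these counts do not say.

Carried over unchanged, this pair's difference would be off by 0.4 kcal/mol, within the 0.5 kcal/mol allowed; the hydrogen member lies lower at B3LYP-D3(BJ)/def2-SVP, while at ωB97M-V/def2-TZVP no lower member can be named.

How often such an estimate holds was counted on some computed cases of the class; for further cases it may hold less often.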